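Exam question: for the reaction `N[C:2](N)=[CH2:1].C[N:3](C)[CH3:7]>>C[N:3](C)[C:2](N)(N)[CH2:1][CH3:7]`, which bonds change, how high is the barrier, and what does the transition state look like?

Answer. The forecaster could see the two structures and which bonds change, and it could see no computed number. The structures are open to anyone. Partner A is `C[N:3](C)[CH3:7]`, which bears N3 and C7, and partner B is `[CH2:1]=[C:2](N)N`, which bears C1 and C2. In partner A, N3 carries three methyl groups, and C7 is one of them. In partner B, C2 carries two amino groups and a double bond to the methylene carbon C1. The drawn product shows what must happen. C7-C1 forms, N3-C2 forms, C7-N3 breaks, and C2-C1 drops to a single bond. C2 then carries three nitrogen atoms and C1, and C1 and C7 have become an ethyl group. At the transition state the reacting atoms C7, N3, C2 and C1 form a ring of four atoms.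

The forecaster reasoned that the two amino groups should push electron density onto C1. It pictured C1 attacking C7 in a displacement-like way, and it reasoned that N3 would then close onto C2. The forecaster thought that C2 would carry positive character by then and that the amino groups would stabilise it. The forecaster argued that the ring of four atoms should keep C7 from a linear passage between C1 and N3. It judged that an uncharged amine nitrogen would be a poor leaving group. The forecaster expected a barrier like those of thermally forbidden four-centre exchanges, softened somewhat by the amino groups. It expected the methyl transfer to stand near the middle of its course at the transition state, with C7-C1 still long. The forecaster reasoned that N3 could close onto C2 only once the methyl group had substantially departed. The transition state should therefore sit near the middle of the path, like neither the reactants nor the products.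

Now the calculation. Energies are given in electronic energy at B3LYP-D3(BJ)/def2-SVP in the gas phase, unless something else is named, and a barrier is counted from the complex of the two partners. By bond order is meant the Wiberg bond order in the IAO basis, by charge the IAO charge. The step runs from the complex of the two partners to the product. The path has a single stage. The saddle point on that path has a single imaginary frequency of 586i cm-1. Of the stretching of the three forming and breaking bonds in the imaginary mode, C7-N3 makes up 69%.

How high does the saddle point lie? The calculation gives a 95.1 kcal/mol barrier in electronic energy above the complex of the two partners at B3LYP-D3(BJ)/def2-SVP in the gas phase. The blind forecast of 48.0 kcal/mol for the barrier in electronic energy above the complex of the two partners at B3LYP-D3(BJ)/def2-SVP in the gas phase lies 47.1 kcal/mol under the calculated value.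

The cost of bending each partner into its transition-state shape comes next. The electronic distortion energy of partner A at B3LYP-D3(BJ)/def2-SVP in the gas phase, 53.5 kcal/mol, and that of partner B, 54.0 kcal/mol, are about the same. Set against this stands an electronic interaction energy of -23.2 kcal/mol between the two distorted partners at the transition state at B3LYP-D3(BJ)/def2-SVP in the gas phase. Charge moves between the partners at the saddle point as well: partner A has given up 0.23 e of charge at the transition state, and partner B has taken up 0.23 e of charge at the transition state. The step as a whole comes with a -10.2 kcal/mol reaction energy in electronic energy between the minima at the two ends of the path at B3LYP-D3(BJ)/def2-SVP in the gas phase.

Next comes the geometry of the bonds. The optimised structure has C7-C1 at 2.45 Å at the transition state, against C7-C1 at 1.53 Å at the product end of the path. The blind forecast of 2.15 Å for C7-C1 at the transition state is 0.30 Å shorter than the calculated value. The second forming bond appears with N3-C2 at 1.56 Å, against N3-C2 at 1.48 Å at the product end of the path. The blind forecast of 2.25 Å for N3-C2 at the transition state is 0.69 Å longer than the calculated value. For the breaking bond, the path goes from C7-N3 at 1.45 Å at the reactant end of the path to C7-N3 at 1.98 Å at the transition state.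

What remains is the look of the transition state. The saddle point carries a bond order of 0.45 for C7-C1, a bond order of 0.81 for N3-C2 and a bond order of 0.48 for C7-N3. Between the two alkene carbons the calculation finds a bond order of 1.05 for C2-C1. Measured against the ends of the path, C7-C1 has covered 44% of the way to its product bond order, N3-C2 has covered 85% of the way to its product bond order and C7-N3 has covered 53% of the way to its product bond order. The forecast that N3 would close onto C2 only once the methyl group had substantially departed does not hold: N3-C2 forms ahead of the methyl transfer. On average the three forming and breaking bonds stand at 61% of their change in bond order. The blind forecast that the transition state would be central does not hold: the transition state is late.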